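Start with the drawing, `Fc1cc(F)c[c:8]([N+:5]#[C-:6])c1>>Fc1cc(F)c[c:8]([C:6]#[N:5])c1`, and with the groups that sit on the reacting atoms. The step drawn here, read from left to right, is a rearrangement of an isocyanide to a nitrile.

Which atoms do you watch? There are three: the ring carbon C8, the nitrogen N5 and the terminal carbon C6. What does C8 carry on the left? It is bonded to N5, and N5 is joined by a triple bond to C6, which carries nothing further. The formal charges sit on that group: plus on N5, minus on C6.

And what stands next to C8? Its two ring neighbours each carry a hydrogen. One atom further round, on either side, you find a carbon with a fluorine. Each fluorine stands on its own ring carbon, and neither of those carbons is bonded to C8. The remaining ring position, across from C8, carries a hydrogen. Count the whole ring and you get a benzene ring of six carbons with two fluorines and three hydrogens. The ring stands the same on both sides of the arrow.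

Which bonds change, then? You can read that off by comparing the two drawings. C8-N5 breaks, and C8-C6 forms. N5 and C6 are joined by a triple bond on both sides, so that link has no change to report. Left and right hold the same atoms, connected differently: the ring carbon exchanges one end of the group for the other.

What is new on the right? The drawing there carries no formal charges. Its new bond is C8-C6: C8 now bears C6, and N5 stands at the end of the group, triply bonded to C6.

B3LYP-D3(BJ)/def2-SVP for energies, geometries and harmonic frequencies alike, an ideal gas at 298.15 K and 1 atm; in this class one molecule passes through the saddle point, and barriers count from the reactant at its lowest located minimum. The Gibbs free energy of activation is the electronic barrier plus the changes in zero-point energy and thermal enthalpy, plus the entropy term, which is minus the temperature times the change in entropy. 42.5 kcal/mol in electronic energy, 40.7 kcal/mol in free energy: a correction of -1.8 kcal/mol. In the 192 reactions counted for this class the median correction is -1.5 kcal/mol, four in five from -1.9 kcal/mol to -1.3 kcal/mol; here it lies inside that range. What to try on a further reaction of the class: take off 1.5 kcal/mol, allow a margin of 0.4 kcal/mol; at least four cases in five stayed inside that. 42.5 kcal/mol less 1.5 kcal/mol leaves 41.0 kcal/mol; computed: 40.7 kcal/mol; the gap, 0.3 kcal/mol, lies inside the margin.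

How often such an estimate holds was counted on some computed cases of the class; for further cases it may hold less often.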